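When one group on a carbon of the alkyne is exchanged, what actually happens to the barrier of this ring closure, and which of the new bonds shows it? The pentafluorophenyl member is drawn as `C[N+:5](=[CH2:2])[CH2-:7].C[C:4]#[C:3]c1c(F)c(F)c(F)c(F)c1F>>C[N:5]1[CH2:2][C:4](C)=[C:3](c2c(F)c(F)c(F)c(F)c2F)[CH2:7]1`. The tert-butyl member takes `CC(C)(C)[C:3]#[C:4]C` as its alkyne, with the same partner `[CH2:2]=[N+:5]([CH2-:7])C`. Two bonds form, C2-C4 and C7-C3, and a ring of five atoms closes: C2, C4, C3, C7 and N5. The exchanged group stands directly on C3, an atom that gains a bond; the methyl group stays on C4, the other alkyne carbon. Nothing else differs. Three things have to be known before any number is trusted. How high is each barrier? Does the bond at C3 or the bond at C4 answer to the exchange? And where does each step end?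

Every energy needs its terms: unless the sentence names something else, read every energy as electronic energy at ωB97M-V/def2-TZVP on geometries from B3LYP-D3(BJ)/def2-SVP in the gas phase and every barrier as measured from the complex of the two partners. What, then, does the exchange do to the barrier? In the calculation, going from the pentafluorophenyl member to the tert-butyl member raises the barrier in electronic energy above the complex of the two partners at ωB97M-V/def2-TZVP//B3LYP-D3(BJ)/def2-SVP in the gas phase by 3.5 kcal/mol, from 3.8 kcal/mol to 7.3 kcal/mol. Does that gap hang on the method? A second computed value is at hand: the pentafluorophenyl member has a barrier of 2.5 kcal/mol in electronic energy above the complex of the two partners at B3LYP-D3(BJ)/def2-SVP in the gas phase for the pentafluorophenyl member. Beside it, the tert-butyl member has a barrier of 6.6 kcal/mol in electronic energy above the complex of the two partners at B3LYP-D3(BJ)/def2-SVP in the gas phase for the tert-butyl member.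

Now the transition states, one bond at a time. Start with C7-C3, the new bond on the carbon that carries the exchanged group. How long is it in each member? C7-C3 at the transition state of the tert-butyl member, 2.60 Å, is shorter than that bond at the transition state of the pentafluorophenyl member, 2.67 Å. Then C2-C4, the new bond on C4, next to that carbon: C2-C4 at the transition state of the pentafluorophenyl member, 2.43 Å, is shorter than that bond at the transition state of the tert-butyl member, 2.50 Å. Within each member the two distances still have to be set beside each other. C2-C4 at the transition state of the pentafluorophenyl member, 2.43 Å, is shorter than C7-C3, 2.67 Å, and C7-C3 at the transition state of the tert-butyl member, 2.60 Å, is longer than C2-C4, 2.50 Å.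

Distance is one thing and change in bonding another, and the term needs defining: by bond order is meant the Wiberg bond order in the IAO basis, at B3LYP-D3(BJ)/def2-SVP. How far have the new bonds come? The mean share of their change in bond order that the two forming bonds have made at the transition state of the pentafluorophenyl member, 16%, and that at the transition state of the tert-butyl member, 19%, are about the same. How evenly do they change? The synchronicity at the transition state of the tert-butyl member, 0.98, is larger than that at the transition state of the pentafluorophenyl member, 0.76. One member allows a plain statement: at the transition state of the tert-butyl member, C2-C4 and C7-C3 are about equally far along. Where on the path do these saddle points stand? The transition state is early in both members. And where does each step end? The reaction energy in electronic energy between the minima at the two ends of the path at ωB97M-V/def2-TZVP//B3LYP-D3(BJ)/def2-SVP in the gas phase for the pentafluorophenyl member, -81.5 kcal/mol, is lower than that for the tert-butyl member, -75.3 kcal/mol.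

Does the barrier go along with the C2-C4 distance at the transition state?

In this pair the lower barrier in electronic energy above the complex of the two partners at ωB97M-V/def2-TZVP//B3LYP-D3(BJ)/def2-SVP in the gas phase goes with the shorter C2-C4 distance at the transition state.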